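`N#CC[C:1](CC#N)=[S+:9][O-:8].C[C:7]#[C:3]CO`

Two cyanomethyl groups sit on C1, a methyl group on C7 and a hydroxymethyl group on C3 in the step as drawn: `N#CC[C:1](CC#N)=[S+:9][O-:8].C[C:7]#[C:3]CO>>C[C:7]1=[C:3](CO)[O:8][S:9][C:1]1(CC#N)CC#N`.

As drawn, from left to right, this step is a 1,3-dipolar cycloaddition of a sulfine (a thiocarbonyl oxide) to an alkyne.

What is each molecule on the left? The first is the sulfine: C1 is doubly bonded to S9, which bears a formal positive charge, and S9 is singly bonded to O8, which bears a formal negative charge. The second is the alkyne, with its triple bond between C7 and C3 and a hydroxyl group at the end of its chain.

What stands on the right? One neutral molecule with a five-membered ring: three ring atoms, C1, S9 and O8, come from the sulfine, and two, C7 and C3, come from the alkyne. The formal charges on sulfur and oxygen are gone.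

Which bonds are new? C1-C7 forms, joining the sulfine's carbon to the alkyne carbon that bears the methyl group. O8-C3 forms, joining the sulfine's oxygen to the alkyne carbon that bears the hydroxymethyl group.

Which bonds are gone? As drawn, no pair of bonded atoms comes apart; two multiple bonds lose one bond each. C1-S9 drops to a single bond. C7-C3 drops to a double bond, the one double bond of the ring.

In this class two molecules become one; geometries, harmonic frequencies and energies are all computed at B3LYP-D3(BJ)/def2-SVP in the gas phase; both reaction energies are differences between the separate, relaxed molecules of the two sides, product side less reactant side.

For this step the calculation gives a reaction energy of -65.4 kcal/mol in electronic energy and of -61.2 kcal/mol with zero-point energy: its correction is +4.2 kcal/mol.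

Zero-point energy is what vibrations hold even at absolute zero; where two molecules join, part of their translation and rotation turns into new vibrations, which add to the product side's zero-point energy.

Whatever the class, over 22,029 computed steps in which two molecules become one, the largest with 28 non-hydrogen atoms, the corrections centre on a median of +4.5 kcal/mol, with four in five between +3.4 kcal/mol and +5.6 kcal/mol; for a similar step of a class not counted here: add 4.5 kcal/mol to its electronic reaction energy; margin 1.1 kcal/mol. That margin comes from the classes counted, most of them cycloadditions, and holds less often outside them.

In this one class 679 steps are counted: median correction +4.3 kcal/mol, four fifths of them between +3.8 kcal/mol and +4.8 kcal/mol; this step lies inside that range.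

The reaction energy with zero-point energy of a further step of this class is estimated by its electronic reaction energy plus 4.3 kcal/mol, the margin being 0.5 kcal/mol, as far as that range reaches from the median; it is the correction's spread that the margin measures: how accurate the reaction energy is at this level is another matter.

For this step the coarser estimate is -60.9 kcal/mol, the computed value -61.2 kcal/mol: 0.3 kcal/mol away, inside the coarser rule's margin of 1.1 kcal/mol.

Worked with the class's median, -65.4 kcal/mol plus 4.3 kcal/mol comes to -61.1 kcal/mol, 0.1 kcal/mol from the computed -61.2 kcal/mol, inside the class's margin of 0.5 kcal/mol; here the class's rule comes nearer. The def2-SVP basis is too small for the bonds of oxidised sulfur. On the same geometries the more reliable ωB97M-V/def2-TZVP gives this step an electronic reaction energy of -53.7 kcal/mol.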